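What did the forecaster have to go on? It had the two drawn structures, the reactant `[H]/[N:9]=[CH:4]/[C:6](N)([CH3:7])[CH2:2]C` and the product `C[CH2:2][CH:4]([NH2:9])[C:6](N)=[CH2:7]`, and the roster of bonds that change. It had no energy, no length and no bond order.

What can anyone read off these drawings? In the reactant C6 carries four groups: an amino group, the methyl carbon C7, the ethyl group through C2, and the imine carbon C4. In the product the ethyl group stands on C4. C2-C6 breaks and C4-C2 forms. H7 sits on C7 in the reactant and on N9 in the product. C7-H7 breaks and N9-H7 forms. C6-C7 rises to a double bond, and C4-N9 drops to a single bond.

How would one get from there to a barrier? The forecaster reasoned that the ethyl group would have to sit bridged between C6 and C4 in a three-centre arrangement. It reasoned that a methyl group should be a poor giver of hydrogen, and that N9 would be only distantly placed for taking H7. The forecaster thought that the amino group on C6 would give some help as the ethyl group departs. It expected the shift onto a carbon that gives up its double bond to nitrogen to be costly. The forecaster concluded that the barrier should stand above that of ordinary pericyclic steps.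

And where would the transition state lie? The forecaster argued that an imine with an amine would only be traded for an enamine with an amine, so that the energy change should be small. It inferred that the transition state should be central. For the lengths, the forecaster pictured C2-C6 as stretched in the bridged arrangement. It pictured H7 as sitting roughly between C7 and N9.

Before any number can be weighed, what has to be known is whose it is.

Bond orders (Wiberg, IAO basis) and IAO charges are ours, at B3LYP-D3(BJ)/def2-SVP on the geometries of the RGD1 data set. The saddle point and the energies are that set's own: electronic energies at B3LYP-D3/TZVP in the gas phase, each side as the set optimised it. The set assigned the saddle point to this reaction with a trained classifier, and it reports no path followed from it at a DFT level.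

How is the saddle point built? The reacting atoms form a ring of six atoms there, and the calculation gives lengths of 2.25 Å for C4-C2 and 1.05 Å for N9-H7 and 1.87 Å for C2-C6 and 2.06 Å for C7-H7 at the transition state. What do the bond orders say on the hydrogen? The calculation gives an N9-H7 bond order of 0.76 and a C7-H7 bond order of 0.13. For the ethyl group it gives a C2-C6 bond order of 0.56 and a C4-C2 bond order of 0.24. How far has each bond come as a share of its own change? On the hydrogen pair: C7-H7 stands at 86% of its change in bond order, and N9-H7 stands at 82% of its change in bond order. On the carbon pair: C2-C6 stands at 41% of its change in bond order, and C4-C2 stands at 24% of its change in bond order. Comparing the two breaking bonds: at the transition state, C7-H7 is further along than C2-C6. Comparing the two forming bonds: at the transition state, N9-H7 is further along than C4-C2. Over all four, the four forming and breaking bonds have made 58% of their change in bond order on average at the transition state.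

Where does the charge sit in this picture? The calculation gives C7 with a charge of -0.67 e and H7 with a charge of 0.26 e.

Now the energies. How high is the climb? The calculation gives a barrier of 78.1 kcal/mol above the reactant. What separates the two sides? It gives a -0.4 kcal/mol reaction energy. For the back reaction it gives a 78.5 kcal/mol reverse barrier above the product.

That leaves the four items to be checked one by one. On the height: the blind forecast of 67.0 kcal/mol for the barrier was 11.1 kcal/mol too low. On the place of the saddle point: the blind forecast that the transition state would be central holds: the transition state is central. On the breaking carbon-carbon bond: the blind forecast of 2.15 Å for C2-C6 at the transition state was 0.28 Å too long. On the breaking bond to hydrogen: the forecast of 1.35 Å for C7-H7 was 0.71 Å too short.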